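`CC(=O)/[CH:5]=[N+:7](\C)[CH2-:3].C/[CH:4]=[CH:9]/[N+](=O)[O-]`

You have two bonds to make in this step, C5-C9 and C3-C4, and as drawn you have none to break. Here is the reaction; write it down and keep the labels in view: `CC(=O)/[CH:5]=[N+:7](\C)[CH2-:3].C/[CH:4]=[CH:9]/[N+](=O)[O-]>>CC(=O)[C@H:5]1[N:7](C)[CH2:3][C@H:4](C)[C@H:9]1[N+](=O)[O-]`. As drawn, from left to right, this step is a 1,3-dipolar cycloaddition of an azomethine ylide to an alkene.

Take the left-hand partner, `CC(=O)/[CH:5]=[N+:7](\C)[CH2-:3]`. C3 is a methylene end with the formal negative charge, N7 holds the formal positive charge and a methyl group, and C5, drawn double to N7, carries the acetyl group. Now the right-hand partner, `C/[CH:4]=[CH:9]/[N+](=O)[O-]`: C4 bears a methyl group, C9 bears the nitro group, and C9-C4 is drawn as a double bond. Pair the ends up as the labels tell you: C3 goes to C4, C5 goes to C9, and N7 stays where it is, between C3 and C5. You end up with `CC(=O)[C@H:5]1[N:7](C)[CH2:3][C@H:4](C)[C@H:9]1[N+](=O)[O-]`. Count the ring in this product: five atoms, four of them carbon and one nitrogen. Compared with the right-hand partner, C9-C4 drops to a single bond, and compared with the left-hand partner, so does C5-N7. The path you are about to follow has an endo transition state, with the nitro group as reference, and it is s-cis at the carbonyl group on C5.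

Fix your conventions now: energies are given in electronic energy at B3LYP-D3(BJ)/def2-SVP in the gas phase and a barrier is counted from the complex of the two partners, unless something else is named. As for the bonds, the charges are IAO charges and the bond orders are of Wiberg's kind, in the IAO basis.

Where does the transition state lie? The transition state comes at 22% of the stretch of the path in which the bonds change. And how far have the forming bonds come there? The two forming bonds have made 19% of their change in bond order at the transition state, on average: by that measure (under 40% early, over 60% late) it is early; where it lies on the way, in per cent of the stretch, is another measure. How high is that saddle point? The calculation gives a barrier that comes to 1.9 kcal/mol above the complex of the two partners, in electronic energy at B3LYP-D3(BJ)/def2-SVP in the gas phase. Beside it stands a barrier that comes to 3.8 kcal/mol above the complex of the two partners, in electronic energy at ωB97M-V/def2-TZVP//B3LYP-D3(BJ)/def2-SVP in the gas phase.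

Keep your eye on C3-C4 and C5-C9 as you walk on: once 25% of the stretch of the path in which the bonds change lies behind, the electronic energy at B3LYP-D3(BJ)/def2-SVP in the gas phase has come to 1.9 kcal/mol above the complex of the two partners; C5-C9 measures 2.66 Å (bond order 0.15), C3-C4 measures 2.22 Å (0.35). Do the two bonds change together or one after the other? Along the path C3-C4 changes before C5-C9. Along the path the bonds change in one stage. And where in the stretch does each bond pass the middle of its change? C3-C4 reaches half of its change at 34% of the stretch of the path in which the bonds change, and C5-C9 reaches half of its change at 70% of that stretch.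

Now go on along the stretch and look at C5-C9 and C3-C4 again: once 98% of the stretch of the path in which the bonds change lies behind, the electronic energy at B3LYP-D3(BJ)/def2-SVP in the gas phase has come to 29.5 kcal/mol below the complex of the two partners; C5-C9 measures 1.72 Å (bond order 0.84), C3-C4 measures 1.56 Å (0.95). From the point at 98% of that stretch the energy has 7.8 kcal/mol yet to fall to the minimum at the product end of the path. The step has a reaction energy of -37.3 kcal/mol between the minima at the two ends of the path, in electronic energy at B3LYP-D3(BJ)/def2-SVP in the gas phase. With the geometries unchanged, a better level, ωB97M-V/def2-TZVP, gives this step a reaction energy of -48.1 kcal/mol.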